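`CCC/[CH:7]=[S+:1]/[O-:2].FC(F)(F)[C:5]#[CH:4]`

Five atoms make up the ring in which the bonds change: C7, S1 and O2 from one molecule, C4 and C5 from the other. The three-atom end of the ring comes from `CCC/[CH:7]=[S+:1]/[O-:2]`. Its chain runs from C7 through S1 to O2: C7 is doubly bonded to S1, and S1 is singly bonded to O2. S1 carries a formal positive charge and O2 a formal negative one. C7 holds one hydrogen and a straight propyl group, and the drawing places that propyl group and O2 on opposite sides of the double bond. The other two ring atoms come from `FC(F)(F)[C:5]#[CH:4]`, a three-carbon molecule with a triple bond between C4 and C5. C4 is the end carbon and holds one hydrogen. C5 holds the trifluoromethyl group.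

In the reaction the new bonds C7-C5 and O2-C4 form, C7-S1 drops to a single bond, and C5-C4 drops to a double bond. S1 and O2 stay joined by a single line in the drawing.

The product is `CCC[C@@H:7]1[S:1][O:2][CH:4]=[C:5]1C(F)(F)F`, a five-membered ring of one sulfur, one oxygen and three carbons. Going round it, S1 is bonded to O2, O2 to C4, C4 to C5, C5 to C7, and C7 back to S1. Both formal charges are gone. The propyl group stays on C7, which keeps its hydrogen and is drawn as a stereocentre. The trifluoromethyl group stays on C5, so the two groups sit on neighbouring ring carbons. C4 keeps its hydrogen and is the other carbon of the ring double bond. S1 carries no group at all.

As drawn, this reaction is a 1,3-dipolar cycloaddition of a sulfine (a thiocarbonyl oxide) to an alkyne; a card of that class is counted over 49 such reactions that we have computed ourselves, each with a path that joins its two ends; all of them are computed here along the path that bonds the substituted carbon of the alkyne to the carbon end of the dipole, and vary in the group trans to the oxygen on the thiocarbonyl S-oxide's hydrogen-bearing carbon and in the group on the triple bond. The level is ωB97M-V/def2-TZVP//B3LYP-D3(BJ)/def2-SVP in the gas phase, the energies are electronic, and a barrier counts from the separated molecules. The card's median barrier is 16.8 kcal/mol, and eight of ten of its barriers lie between 14.8 kcal/mol and 23.4 kcal/mol. Tried on its own members, each left out in turn, the median of the others misses the calculated barrier by 2.6 kcal/mol on the mean; 53% of these estimates lie within two kcal/mol. This reaction's own estimate, made without it, is 16.9 kcal/mol. Calculated, the barrier is 16.1 kcal/mol. This barrier lies inside the span in which eight of ten of the card's barriers lie. The estimate came out 0.8 kcal/mol too high, a miss smaller than the card's mean error of 2.6 kcal/mol. At the saddle point, C7-C5: between 2.29 Å and 2.43 Å in eight of ten of the card's reactions, 2.35 Å by the card's estimate, 2.34 Å in the calculation; O2-C4: between 1.92 Å and 2.09 Å in eight of ten of the card's reactions, 2.02 Å by the card's estimate, 2.02 Å in the calculation. Judged by how far the bond changes have come, the transition state is early.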